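Which groups sit on or next to the reacting atoms of `C[N-:1][N+:6]#[C:5]C(F)(F)F.C1CC1[CH:4]=[CH2:2]>>C[N:1]1[N:6]=[C:5](C(F)(F)F)[CH2:2][C@H:4]1C1CC1`? In `C[N-:1][N+:6]#[C:5]C(F)(F)F`, a methyl group sits on N1, the nitrogen with the formal negative charge. N6 carries the formal positive charge and bears no group of its own: its two neighbours are N1 and C5. C5 is joined to N6 by a triple bond and carries a trifluoromethyl group.

And on the other partner? In `C1CC1[CH:4]=[CH2:2]`, C2 and C4 are the two carbons of the double bond. C2 is a methylene end, with two hydrogens and no other group. C4 carries one hydrogen and a cyclopropyl group, whose ring of three carbons is attached directly to it.

The step drawn here, read from left to right, is a 1,3-dipolar cycloaddition of a nitrile imine to an alkene.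

Which atoms become joined? Two bonds form. C5-C2 is a new bond, between the carbon with the trifluoromethyl group and the methylene end. N1-C4 is the other new bond, between the nitrogen with the methyl group and the carbon with the cyclopropyl group.

What becomes of the multiple bonds? C5-N6 drops to a double bond, and C2-C4 drops to a single bond. Every pair of atoms bonded on the left stays bonded on the right, and the drawing has no bond that breaks.

What does the product carry, and where? In `C[N:1]1[N:6]=[C:5](C(F)(F)F)[CH2:2][C@H:4]1C1CC1`, the new ring runs from N1 through N6, C5, C2 and C4 and back to N1. The methyl group stays on N1. N6 still bears no group. C5 keeps its trifluoromethyl group and is doubly bonded to N6. C2 is now a methylene group between C5 and C4. C4 holds its hydrogen and its cyclopropyl group, with its configuration drawn as a defined one, and the three-carbon ring of that group is intact as drawn. The product is drawn with no formal charges.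

What lies between the two ends? A path leads from the complex of the two partners over a saddle point to the product. At that saddle point, the reacting atoms N1, N6, C5, C2 and C4 form a ring of five atoms.

Energies are electronic, at B3LYP-D3(BJ)/def2-SVP in the gas phase, counted from the complex of the two partners; how far a bond has come means the share made of its change in Wiberg bond order between the path's two ends. 7.7 kcal/mol up to the saddle point, -63.7 kcal/mol from end to end of the path. At the saddle point C5-C2 measures 2.16 Å (bond order 0.31) and N1-C4 measures 2.79 Å (bond order 0.13). At the saddle point the two forming bonds have come 22% of their way on the mean; its class, 273 steps computed alike, has a median of 23%, with eight of ten from 19% to 26%: this step lies inside that span. Of these steps the half with a reaction energy of -56.0 kcal/mol or under has its saddle points at a median of 22%, the other half at 25%: in this class the bonds have come less far at the saddle points of the more downhill steps; this step is of the more downhill half. Taken class by class, 87 classes computed alike: the classes' saddle points lie at a median of 27% in the third with the most downhill median reaction energies (-107.9 kcal/mol to -31.5 kcal/mol), 39% in the middle third, 51% in the third at the uphill end (-9.5 kcal/mol to +39.7 kcal/mol); this step's class, at -56.0 kcal/mol, belongs to the first third; for related steps textbooks know this direction, the more downhill the earlier the saddle point, as the Hammond postulate.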